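The reactant `[O:7]=[C:2]1[CH2:6][CH:9]=[C:8](c2ccccc2Cl)[CH2:1]1` is a five-membered ring that holds a ketone and one carbon-carbon double bond. The carbonyl carbon C2 carries the oxygen O7 and is flanked by two methylene carbons, C1 and C6. C1 is joined to C8, the ring carbon that bears the ortho-chlorophenyl group. C6 is joined to C9, which carries a single hydrogen, and C8 and C9 share the ring double bond. The products are carbon monoxide, `[C-:2]#[O+:7]`, and the open-chain diene `[CH2:6]=[CH:9][C:8](=[CH2:1])c1ccccc1Cl`. Two bonds break, C6-C2 and C1-C2, and with them C2 departs with O7. In the carbon chain that remains, C6-C9 rises to a double bond, C8-C1 rises to a double bond, and C9-C8 drops to a single bond; in the departing carbon monoxide, C2-O7 rises to a triple bond. The aryl group stays on C8 throughout, now at an inner position of the diene.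

What would one expect from these structures alone? The forecaster reasoned that ordinary single bonds of a relaxed ring have to be given up, so the barrier should lie above that of common pericyclic rearrangements. It reasoned that the aryl group would take something off this value. The forecaster thought that the energy change would be small and perhaps somewhat unfavourable, so the transition state should sit midway, a central one. On the two breaking bonds, the forecaster argued that a stretching C6-C2 would leave an allylic fragment over C6, C9 and C8 that ends at the aryl-bearing carbon, where the developing electron density could spread into the arene. A stretching C1-C2 was thought to put the aryl group at the middle of the allylic fragment, where it would help less. The forecaster concluded that C6-C2 would change before C1-C2. The chlorine was expected to leave this sequence unchanged. No intermediate was expected, only a path in a single stage.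

Two conventions are needed for the walk along the path: unless something else is named, an energy here is an electronic energy at B3LYP-D3(BJ)/def2-SVP in the gas phase, and a barrier is counted from the minimum at the reactant end of the path. Further, by bond order is meant the Wiberg bond order in the IAO basis, by charge the IAO charge.

The place to look on the way up is the pair of bonds that tie C2 to the two methylene carbons. 24% into the stretch of the path in which the bonds change, the electronic energy at B3LYP-D3(BJ)/def2-SVP in the gas phase stands at 37.5 kcal/mol above the minimum at the reactant end of the path; C6-C2 is 1.89 Å long (bond order 0.73), C1-C2 is 1.74 Å long (0.81). The next thing to look at is the same pair of bonds at the top of the profile. 52% into that stretch the energy stands at 53.4 kcal/mol; C6-C2 is 2.17 Å long (bond order 0.38), C1-C2 is 2.06 Å long (0.45). Where is the saddle point within the stretch? The transition state lies at 52% of the stretch of the path in which the bonds change. On its position, the blind forecast that the transition state would be central holds: judged by how far the bond changes have come, the transition state is central. Regarding the profile as a whole, the forecast that the path would run in one stage holds: the path has a single stage.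

How do the two breaking bonds stand relative to each other? In the calculation C6-C2 reaches half of its change at 45% of the stretch of the path in which the bonds change, and C1-C2 reaches half of its change at 49% of that stretch. As to the sequence, the blind forecast that C6-C2 would change before C1-C2 along the path has the numbers leaning in its favour: they put C6-C2 ahead, though not by enough on every measure for a firm call.

There remains the height of the climb. The path itself yields a 53.4 kcal/mol barrier in electronic energy above the minimum at the reactant end of the path at B3LYP-D3(BJ)/def2-SVP in the gas phase. A single-point energy on the same geometries gives a 54.7 kcal/mol barrier in electronic energy above the minimum at the reactant end of the path at ωB97M-V/def2-TZVP//B3LYP-D3(BJ)/def2-SVP in the gas phase. The blind forecast of 48.0 kcal/mol for the barrier in electronic energy above the minimum at the reactant end of the path at B3LYP-D3(BJ)/def2-SVP in the gas phase was 5.4 kcal/mol too low.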